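`C[C:7](=[O:8])[CH:4]=[C:9]=[O:2].C[Si](C)(C)[C:3]#[CH:6]>>C[Si](C)(C)[c:3]1[o:8][c:7](C)[cH:4][c:9](=[O:2])[cH:6]1`

`C[C:7](=[O:8])[CH:4]=[C:9]=[O:2].FC(F)(F)[C:3]#[CH:6]>>C[c:7]1[o:8][c:3](C(F)(F)F)[cH:6][c:9](=[O:2])[cH:4]1`

The two reactions drawn here belong to one class: read from left to right, each is a [4+2] cycloaddition of an alpha-oxoketene with an alkyne to a 4H-pyran-4-one.

The one change between the two drawings sits on the alkyne: the trimethylsilyl member has a trimethylsilyl group on C3, and the trifluoromethyl member has a trifluoromethyl group on C3. The ketene partner is the same molecule in both members, a four-carbon chain with a methyl ketone at one end, where C7 is double-bonded to O8, and a ketene at the other, where C4 is double-bonded to C9 and C9 to O2. The alkyne is terminal: C3 is triple-bonded to C6, and C6 carries a hydrogen. In both members two bonds form, O8-C3 and C9-C6, and no bond breaks. The group therefore stands directly on a reacting atom, C3, which takes on the ketone oxygen. O8-C7 drops to a single bond, C4-C9 drops to a single bond, C7-C4 rises to a double bond, and C3-C6 goes from triple to double. Each product is a six-membered ring with one oxygen in it. The ring runs O8, C3, C6, C9, C4, C7 and back to O8; O2 stays on C9 as a carbonyl oxygen, the methyl group stays on C7, and the changed group stays on C3, beside the ring oxygen.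

For either member a barrier is the height above the separated molecules; gaps of 1.0 kcal/mol or less are left uncalled; every barrier below is computed at B3LYP-D3(BJ)/def2-SVP in the gas phase; no structure is optimised anew for the other kind of energy: geometries and harmonic frequencies are those of B3LYP-D3(BJ)/def2-SVP; the free energies are for 298.15 K, each molecule taken as an ideal gas at 1 atm; two freely moving molecules have become one body at the saddle point, which trades translation and rotation for vibration, and the free energy counts this trade where the electronic energy does not.

The trimethylsilyl member's barrier stands at 11.1 kcal/mol and the trifluoromethyl member's at 14.7 kcal/mol in electronic energy; the gap is 3.6 kcal/mol, and the lower barrier is the trimethylsilyl member's.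

In free energy one finds a barrier of 24.1 kcal/mol for the trimethylsilyl member and of 27.4 kcal/mol for the trifluoromethyl member: the two lie 3.3 kcal/mol apart, and the trimethylsilyl member has the lower barrier.

With the change of the kind of energy the trimethylsilyl member's barrier moves by +13.0 kcal/mol and the trifluoromethyl member's by +12.7 kcal/mol; taken as the trifluoromethyl member's barrier less the trimethylsilyl member's, the gap is +3.6 kcal/mol in electronic energy and +3.3 kcal/mol in free energy, a move of 0.3 kcal/mol.

Taking the counted pairs of the class together, 301 pairs of 218 reactions, the sizes of the moves have these medians: 12.7 kcal/mol for a barrier, 0.5 kcal/mol for a gap; for eight of ten gaps the move is 0.8 kcal/mol or less; where the gap is called in electronic energy, in 196 pairs, the order holds in free energy in 170, turns in none and is too close to call in 26; this pair is one of those counted.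

Where a further pair of the class comes in, the gap in free energy is usually found within 0.8 kcal/mol of the gap in electronic energy; a barrier by itself moves by 12.7 kcal/mol in the median, at least twice as far as a gap (0.5 kcal/mol); these numbers are on the change of the kind of energy alone, not on how true the harmonic treatment is.

This pair's own move of the gap, 0.3 kcal/mol, lies within the 0.8 kcal/mol that covers eight cases of ten; the pair's order holds: the trimethylsilyl member has the lower barrier in electronic energy and in free energy.

How often such an estimate holds was counted on some computed cases of the class; for further cases it may hold less often.

Outside that comparison, on the same geometries, the more reliable ωB97M-V/def2-TZVP gives electronic barriers of 20.5 kcal/mol for the trimethylsilyl member and 22.7 kcal/mol for the trifluoromethyl member.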